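`CC[C@:4]1(c2ccccc2F)[CH2:7][C:2](=O)[O:9]1`

The reactant is a four-membered lactone. Its ring atoms are C4, C7, C2 and O9. C4 carries an ethyl group and an ortho-fluorophenyl ring beside the ring oxygen O9 and the methylene carbon C7, and C2 is the carbonyl carbon joined to O9 and C7. The step as drawn is `CC[C@:4]1(c2ccccc2F)[CH2:7][C:2](=O)[O:9]1>>CC[C:4](c1ccccc1F)=[O:9].O=[C:2]=[CH2:7]`. C7-C4 and O9-C2 break, while C4-O9 and C7-C2 each rise to a double bond. As drawn, from left to right, this step is a [2+2] cycloreversion of a beta-lactone to a ketene and a carbonyl compound.

From these structures the forecaster reasoned that positive charge would build at C4 as C7-C4 lengthened. It reasoned that the tertiary benzylic centre would stabilise that charge, and it judged that the ortho fluorine would blunt this only slightly. A polar path should ease the climb, but the forecaster thought that the step would need two bonds stretched in a geometry with poor orbital overlap. The forecaster expected the opened ring and the conjugation of the ketone with the aryl ring to help the reaction energy. It judged ketene to be a poor trade for a carbon-oxygen single bond plus a carbon-carbon single bond, and it concluded that the step would be endothermic.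

Energies are given in electronic energy at ωB97M-V/def2-TZVP//B3LYP-D3(BJ)/def2-SVP in the gas phase, unless something else is named, and a barrier is counted from the reactant at its lowest located minimum. The calculation finds a barrier of 56.2 kcal/mol in electronic energy above the reactant at its lowest located minimum at ωB97M-V/def2-TZVP//B3LYP-D3(BJ)/def2-SVP in the gas phase. For the height of the saddle point, the blind forecast of 42.0 kcal/mol for the barrier in electronic energy above the reactant at its lowest located minimum at ωB97M-V/def2-TZVP//B3LYP-D3(BJ)/def2-SVP in the gas phase lies 14.2 kcal/mol under the calculated value.

Zero-point vibration comes in next: going from electronic energy to electronic energy with zero-point energy at B3LYP-D3(BJ)/def2-SVP in the gas phase lowers the barrier, counted from the reactant at its lowest located minimum, by 2.9 kcal/mol. The climb then stands at a barrier of 53.3 kcal/mol in electronic energy with zero-point energy above the reactant at its lowest located minimum at ωB97M-V/def2-TZVP//B3LYP-D3(BJ)/def2-SVP in the gas phase. Enthalpy is the next kind of energy, with a barrier of 53.7 kcal/mol in enthalpy above the reactant at its lowest located minimum at ωB97M-V/def2-TZVP//B3LYP-D3(BJ)/def2-SVP in the gas phase. Here going from electronic energy to enthalpy at B3LYP-D3(BJ)/def2-SVP in the gas phase lowers the barrier, counted from the reactant at its lowest located minimum, by 2.5 kcal/mol. Free energy brings a barrier of 52.9 kcal/mol in free energy (harmonic, 1 atm) above the reactant at its lowest located minimum at ωB97M-V/def2-TZVP//B3LYP-D3(BJ)/def2-SVP in the gas phase, and going from electronic energy to free energy (harmonic, 1 atm) at B3LYP-D3(BJ)/def2-SVP in the gas phase lowers the barrier, counted from the reactant at its lowest located minimum, by 3.3 kcal/mol.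

The treatment of low modes after Grimme places the entropy of each vibration between that of a harmonic oscillator and that of a free rotor, closer to the rotor the softer the vibration, while zero-point energy and enthalpy stay harmonic. This treatment gives a barrier of 52.9 kcal/mol in free energy (low modes after Grimme, 1 atm) above the reactant at its lowest located minimum at ωB97M-V/def2-TZVP//B3LYP-D3(BJ)/def2-SVP in the gas phase. The change of standard state appears in a barrier of 52.9 kcal/mol in free energy (harmonic, 1 M) above the reactant at its lowest located minimum at ωB97M-V/def2-TZVP//B3LYP-D3(BJ)/def2-SVP in the gas phase and in a barrier of 52.9 kcal/mol in free energy (low modes after Grimme, 1 M) above the reactant at its lowest located minimum at ωB97M-V/def2-TZVP//B3LYP-D3(BJ)/def2-SVP in the gas phase.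

A second starting point is the minimum at which the path itself begins. Counted from there, the step has a barrier of 55.2 kcal/mol in electronic energy above the minimum at the reactant end of the path at ωB97M-V/def2-TZVP//B3LYP-D3(BJ)/def2-SVP in the gas phase.

The last question is where the step leads. As for the energy of the products, the blind forecast of 12.0 kcal/mol for the reaction energy in electronic energy between the separate, relaxed molecules of the two sides at ωB97M-V/def2-TZVP//B3LYP-D3(BJ)/def2-SVP in the gas phase lies 17.3 kcal/mol under the calculated value. The calculation has a 29.3 kcal/mol reaction energy in electronic energy between the separate, relaxed molecules of the two sides at ωB97M-V/def2-TZVP//B3LYP-D3(BJ)/def2-SVP in the gas phase. The path shows a 24.4 kcal/mol reaction energy in electronic energy between the minima at the two ends of the path at ωB97M-V/def2-TZVP//B3LYP-D3(BJ)/def2-SVP in the gas phase. The same path also shows a 21.4 kcal/mol reaction energy in electronic energy between the minima at the two ends of the path at B3LYP-D3(BJ)/def2-SVP in the gas phase.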